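Start with what sits where. In `C[C:5](=[O:4])[CH:1]=[C:8]=[O:7]` the methyl group is on C5, which also carries O4 as a carbonyl oxygen; C1 bears one hydrogen and links C5 to C8, and C8 is the ketene carbon with O7 on it. In `FC(F)(F)[C:10]#[CH:3]` the triple bond runs between C3, the terminal carbon with its hydrogen, and C10, which carries the trifluoromethyl group. The new ring has to close across the two ends of the chain O4, C5, C1, C8, and the alkyne can join those ends in two ways.

One way puts the substituted carbon at the ketene carbon: `C[C:5](=[O:4])[CH:1]=[C:8]=[O:7].FC(F)(F)[C:10]#[CH:3]>>C[c:5]1[o:4][cH:3][c:10](C(F)(F)F)[c:8](=[O:7])[cH:1]1`. Here C8-C10 forms and O4-C3 forms, giving `Cc1cc(=O)c(C(F)(F)F)co1`. The other puts the substituted carbon at the acyl oxygen: `C[C:5](=[O:4])[CH:1]=[C:8]=[O:7].FC(F)(F)[C:10]#[CH:3]>>C[c:5]1[o:4][c:10](C(F)(F)F)[cH:3][c:8](=[O:7])[cH:1]1`. Here C8-C3 forms and O4-C10 forms, giving `C[c:5]1[cH:1][c:8](=[O:7])[cH:3][c:10](C(F)(F)F)[o:4]1`. Each product ring has six members, one of them oxygen. The two rings differ in where the trifluoromethyl group ends up: on the ring carbon joined to C8, or on the ring carbon joined to O4.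

The forecaster reasoned that C8 would be the electrophilic end and that O4 would be the nucleophilic end. It reasoned that the barrier would hang on how well the alkyne carbon reaching C8 could tolerate negative character while its partner took up positive character. The forecaster assumed that the trifluoromethyl group would stabilize negative charge on C10 and destabilize positive charge there. Bonding C8 to C10 should push positive character onto C3, and the oxygen should then close onto C3 as the more electrophilic alkyne carbon. Bonding C8 to C3 should leave positive character on C10, and the forecaster judged that closure of O4 onto C10 would be electronically mismatched. The forecaster expected that the path with the substituted carbon at the ketene carbon would have the lower barrier, and it guessed a size for the gap between the two.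

The level is ωB97M-V/def2-TZVP//B3LYP-D3(BJ)/def2-SVP in the gas phase and the energies are given in electronic energy, unless something else is named; a barrier is counted from the separated molecules. The blind forecast that the substituted carbon at ketene carbon path would have the lower barrier holds: the barrier in electronic energy above the separated molecules at ωB97M-V/def2-TZVP//B3LYP-D3(BJ)/def2-SVP in the gas phase on the substituted carbon at ketene carbon path, 21.4 kcal/mol, is lower than that on the substituted carbon at acyl oxygen path, 22.7 kcal/mol. On the size of the separation, the blind forecast of 2.0 kcal/mol for the gap by which the substituted carbon at ketene carbon path would lie below the other, both barriers taken in electronic energy above the separated molecules at ωB97M-V/def2-TZVP//B3LYP-D3(BJ)/def2-SVP in the gas phase, came out 0.7 kcal/mol too large, which counts as a hit. As for the fork itself, the substituted carbon at ketene carbon path is favoured over the substituted carbon at acyl oxygen path, of the paths computed, and the barrier in electronic energy above the separated molecules at ωB97M-V/def2-TZVP//B3LYP-D3(BJ)/def2-SVP in the gas phase of the substituted carbon at ketene carbon path lies 1.3 kcal/mol below that of the substituted carbon at acyl oxygen path.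

The charges are IAO charges and the bond orders are of Wiberg's kind, in the IAO basis, at B3LYP-D3(BJ)/def2-SVP. How far have the new bonds come at the saddle points? C8-C10 has covered 23% of the way to its product bond order at the transition state of the substituted carbon at ketene carbon path, and O4-C3 has covered 23% of the way to its product bond order. At the transition state of the substituted carbon at ketene carbon path, C8-C10 and O4-C3 are about equally far along. Turning to the other orientation, C8-C3 has covered 24% of the way to its product bond order at the transition state of the substituted carbon at acyl oxygen path, and O4-C10 has covered 20% of the way to its product bond order. For the place along the reaction coordinate, the transition state is early in both paths.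

Next, the alkyne carbons. The path joining C10 to C8 has -0.01 e on C3 at the transition state of the substituted carbon at ketene carbon path and -0.19 e on C10. The path joining C3 to C8 has 0.03 e on C10 at the transition state of the substituted carbon at acyl oxygen path and -0.24 e on C3. Back on the chain, the two paths are about the same in the charge on O4 and the charge on C8, all at the transition state.

Past the saddle points come the ring products, and here the reaction energy in electronic energy between the separate, relaxed molecules of the two sides at ωB97M-V/def2-TZVP//B3LYP-D3(BJ)/def2-SVP in the gas phase on the substituted carbon at ketene carbon path, -61.8 kcal/mol, is lower than that on the substituted carbon at acyl oxygen path, -60.3 kcal/mol. For the level of the geometries, the barrier in electronic energy above the separated molecules at B3LYP-D3(BJ)/def2-SVP in the gas phase on the substituted carbon at acyl oxygen path, 14.7 kcal/mol, and that on the substituted carbon at ketene carbon path, 13.8 kcal/mol, are about the same.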